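`C/[C:2](O)=[C:5](/O)[CH:9](C)O.[CH2:7]=[CH2:4]`

The case begins with what sits on the reacting atoms. C2 carries a methyl group and a hydroxyl group and is double-bonded to C5, which bears a hydroxyl group of its own. C5 is joined to C9, and C9 holds a methyl group, a hydroxyl group and the hydrogen H9. The other partner is ethylene, whose carbons C4 and C7 bear only hydrogen.

The reaction as drawn is `C/[C:2](O)=[C:5](/O)[CH:9](C)O.[CH2:7]=[CH2:4]>>C[C:2](O)([CH2:4][CH3:7])/[C:5](O)=[C:9](/C)O`.

Two bonds form, C7-H9 and C4-C2, and one breaks, C9-H9. C9-C5 rises to a double bond, while C5-C2 and C4-C7 each drop to a single bond. The reacting atoms form a ring of six atoms at the transition state. In the drawn product, C2 bears an ethyl group in addition to its methyl and hydroxyl groups, and the two hydroxyl-bearing carbons of the double bond are now C5 and C9.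

The forecaster judged the step to be a thermal ene reaction with ethylene as the enophile. It reasoned that C2-C5 would serve as the alkene part and that C9 would give up its allylic hydrogen. The forecaster argued that ethylene would offer no strong polarization to the reaction. The forecaster reasoned that the hydroxyl groups would raise the energy of the ene double bond and would make C2 a nucleophilic terminus. It thought that the hydroxyl group on C9 would weaken C9-H9 and would stabilize the developing double bond at C9. The forecaster expected a barrier somewhat below that of the parent ene reaction of two unsubstituted partners. The forecaster pictured C2 engaging C4 first, since the hydrogen would be handed to C7 only after C4 had engaged. It expected the transition state to sit near the middle of the path. The path should run in one stage, with no intermediate and no hidden second phase.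

Two conventions govern what comes next. The level is B3LYP-D3(BJ)/def2-SVP in the gas phase and the energies are given in electronic energy, unless something else is named; a barrier is counted from the complex of the two partners. Throughout, the bond orders are of Wiberg's kind, in the IAO basis.

Two places on the path carry the discussion: one close to the start of the stretch in which the bonds change, and the saddle point. At each, three distances deserve attention, those of the two bonds that form and of the one that breaks. How far apart are the atoms that must bond at the first of these places, and where does H9 stand? At 2% of the stretch of the path in which the bonds change the electronic energy at B3LYP-D3(BJ)/def2-SVP in the gas phase is 15.3 kcal/mol above the complex of the two partners, with C7-H9 at 1.97 Å (bond order 0.05), C4-C2 at 2.68 Å (0.04), C9-H9 at 1.11 Å (0.87).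

The next thing to locate is the saddle point itself. Where does the transition state lie, and how do the same three contacts look there? The transition state comes at 55% of the stretch of the path in which the bonds change. At 55% of the stretch of the path in which the bonds change the electronic energy at B3LYP-D3(BJ)/def2-SVP in the gas phase is 35.6 kcal/mol above the complex of the two partners, with C7-H9 at 1.41 Å (bond order 0.46), C4-C2 at 2.19 Å (0.39), C9-H9 at 1.37 Å (0.46). The point at 55% of that stretch is not the path's end: its energy stands 52.3 kcal/mol above the minimum at the product end of the path. The step as a whole has a reaction energy in electronic energy between the minima at the two ends of the path at B3LYP-D3(BJ)/def2-SVP in the gas phase that comes to -16.7 kcal/mol.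

How high is the barrier of the step? In the calculation the step has a barrier in electronic energy above the complex of the two partners at B3LYP-D3(BJ)/def2-SVP in the gas phase that comes to 35.6 kcal/mol. Beside it stands a barrier in electronic energy above the complex of the two partners at ωB97M-V/def2-TZVP//B3LYP-D3(BJ)/def2-SVP in the gas phase that comes to 43.1 kcal/mol. On the height of the barrier: the blind forecast of 30.0 kcal/mol for the barrier in electronic energy above the complex of the two partners at B3LYP-D3(BJ)/def2-SVP in the gas phase was 5.6 kcal/mol too low. As to where the saddle point sits, the blind forecast that the transition state would be central holds: judged by how far the bond changes have come, the transition state is central.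

Do the bonds change together or one after the other? Each bond has its own midpoint along the stretch, and the three can be set side by side: C4-C2 is half changed at 60% of the stretch of the path in which the bonds change; C7-H9 is half changed at 56% of that stretch; C9-H9 is half changed at 55% of that stretch. The blind forecast that C4-C2 would change before C7-H9 along the path stays open: the calculation does not settle it. The forecast that the path would run in one stage holds: along the path the bonds change in one stage.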